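`C[c:1]1[n:5]o[c:6](N)[cH:7]1`

Let us take this ring apart by its labels, and start with the bonds. One bond has to be made: C6-N5 forms. No bond of the drawn structure is broken. Look at the reactant, `C[c:1]1[n:5]o[c:6](N)[cH:7]1`, a ring of five atoms. C1 carries the methyl group and is joined to N5 and to C7. N5 is joined to the ring oxygen, the oxygen to C6, and C6 carries the amino group and is joined to C7. So N5 and C6 both sit next to the same oxygen, with no bond between them at the start.

Now the product, `C[C:1]1=[CH:7][C@@:6]2(N)O[N:5]12`. What has the new bond done to the skeleton? It spans the old ring, so you now count two fused rings that share it. On one side lie N5, C6 and the oxygen, a ring of three atoms. On the other side lie C1, C7, C6 and N5, a ring of four atoms. The reacting atoms C6 and N5 at the transition state form that ring of three atoms with the bridging oxygen.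

The drawing changes in three further places. C6-C7 drops to a single bond. C1-C7 rises to a double bond. C1-N5 drops to a single bond. C6 ends up with four single bonds, to N5, to C7, to the oxygen and to the amino nitrogen.

What do you want to know, then? How high is the climb? Where on the path does the transition state lie? Does the path run in one stage or in several? And how long is the new bond at each place you stop?

Two conventions come in here. For the bond data, by bond order is meant the Wiberg bond order in the IAO basis, by charge the IAO charge. For the energies, barriers are counted from the minimum at the reactant end of the path; unless something else is named they are given in electronic energy, in the gas phase, at B3LYP-D3(BJ)/def2-SVP.

Now walk the path from the reactant end, and keep your eye on the distance between C6 and N5 across the ring. At your first stop the calculation gives this state of affairs: at 25% of the stretch of the path in which the bonds change the electronic energy at B3LYP-D3(BJ)/def2-SVP in the gas phase is 79.3 kcal/mol above the minimum at the reactant end of the path, with C6-N5 at 1.87 Å (bond order 0.31).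

How many stages does the path have? The calculation finds that the path has a single stage. And where is the top? According to the calculation, the transition state comes at 42% of the stretch of the path in which the bonds change. You can also ask how that place ranks by the bonds themselves, and here judged by how far the bond changes have come, the transition state is central. For the new bond alone, the calculation finds that C6-N5 is half changed at 46% of the stretch of the path in which the bonds change.

How high is the top? The calculation gives a barrier of 80.4 kcal/mol in electronic energy above the minimum at the reactant end of the path at B3LYP-D3(BJ)/def2-SVP in the gas phase. On the same geometries, the second method gives a barrier of 76.8 kcal/mol in electronic energy above the minimum at the reactant end of the path at ωB97M-V/def2-TZVP//B3LYP-D3(BJ)/def2-SVP in the gas phase.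

Walk on to the product end of the stretch. What should you look at there? Again the pair C6 and N5, now the shared edge of the two small rings, and the energy that goes with it. The calculation finds that at 100% of the stretch of the path in which the bonds change the electronic energy at B3LYP-D3(BJ)/def2-SVP in the gas phase is 73.6 kcal/mol above the minimum at the reactant end of the path, with C6-N5 at 1.51 Å (bond order 0.82).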